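`C=[C:1](OC)[O:3][CH2:9][NH2:8]`

On C1 of this molecule sit a methoxy group, a terminal methylene joined by a double bond, and O3, and O3 leads to the methylene carbon C9, which carries the amino group with N8: `C=[C:1](OC)[O:3][CH2:9][NH2:8]>>[O:3]=[CH2:9].C=[C:1](OC)[NH2:8]`. A class here gathers steps in which the same bonds change; in this step a carbon-nitrogen bond forms, a carbon-nitrogen bond breaks, a carbon-oxygen bond breaks and a carbon-oxygen single bond becomes a double bond; its fellow members are steps that start from one molecule, from two public data sets, recomputed here. The class takes in which changing bonds share an atom and leaves out all else in a structure; in size the members go up to 10 non-hydrogen atoms.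

Reading this as a synthetic chemist, I see a small open-chain molecule. C9 bears two hydrogens and stands between O3 and N8, so one carbon holds both an oxygen and a nitrogen. N8 is a primary amine nitrogen with two hydrogens, and C9 is its one carbon neighbour. O3 is an ether oxygen between C1 and C9. C1 bears no hydrogen, and it holds two oxygens on one alkene carbon. Four bonds change among these four atoms. C1-N8 forms, joining the amine nitrogen to the alkene carbon. C1-O3 breaks, and C9-N8 breaks as well. C9-O3 rises to a double bond. At the saddle point C1, O3, C9 and N8 form a ring of four atoms. The right-hand side holds two molecules: formaldehyde, built from C9 and O3, and a new alkene in which C1 bears the amino group where it bore O3.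

Measured from the minimum at the reactant end of the path, the two barriers share one level, B3LYP-D3(BJ)/def2-SVP in the gas phase, which also gave geometries and harmonic frequencies; in this class one molecule passes through the saddle point. Vibrations keep half a quantum each even at absolute zero: the zero-point energy; its change on the way to the saddle point goes into the barrier. This step has an electronic barrier of 59.6 kcal/mol; with zero-point energy it stands at 57.7 kcal/mol: a correction of -1.9 kcal/mol. In the 123 steps counted for this class the median correction is -1.9 kcal/mol, four in five from -2.9 kcal/mol to -1.2 kcal/mol; this step's correction lies inside that range. For a further step of the class: its electronic barrier less 1.9 kcal/mol, margin 1.0 kcal/mol: enough in at least four of five counted steps. Applied here the rule yields 57.7 kcal/mol, the calculation 57.7 kcal/mol; that leaves 0.0 kcal/mol, which is inside the margin.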